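Let us put the step on the board and start with the groups: `C/[N+:8]([CH2-:3])=[CH:2]\C#N.C/[CH:5]=[N:4]/C>>C[N:8]1[CH2:3][C@@H:5](C)[N:4](C)[C@@H:2]1C#N`. On the left stands a chain of three atoms, C3, N8 and C2. C3 is a methylene end with a formal negative charge. N8 carries a methyl group and a formal positive charge. C2 carries one hydrogen and the cyano group. The partner is a small imine, with a methyl group on C5 and another on N4. So the two ends of the chain face the two ends of a carbon-nitrogen double bond. Two bonds form, C2-N4 and C3-C5, and N4-C5 and C2-N8 each drop to a single bond. The product holds a ring of five atoms.

The step drawn here, read from left to right, is a 1,3-dipolar cycloaddition of an azomethine ylide to an imine.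

The saddle point we look at has the exo shape. How high is it? Counted from where? And how far does the number move when we keep the geometries and change the level?

Let us fix terms: the level is ωB97M-V/def2-TZVP//B3LYP-D3(BJ)/def2-SVP in the gas phase, the energies are given in electronic energy and a barrier is counted from the separated molecules, unless something else is named. For this saddle point the calculation gives a barrier of 8.2 kcal/mol above the separated molecules, in electronic energy at ωB97M-V/def2-TZVP//B3LYP-D3(BJ)/def2-SVP in the gas phase. Two partners offer a second starting point, the complex that they form. From that minimum the same saddle point has a barrier of 12.1 kcal/mol above the complex of the two partners, in electronic energy at ωB97M-V/def2-TZVP//B3LYP-D3(BJ)/def2-SVP in the gas phase. Both numbers belong to one saddle point, and each is correct for its own zero.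

We can set the two zeros side by side at the level of the geometries as well. Counted from the complex of the two partners the barrier in electronic energy at B3LYP-D3(BJ)/def2-SVP in the gas phase is 5.3 kcal/mol higher than counted from the separated molecules. One caution: in a basis of this size each partner borrows the other's basis functions once the two are close, which lowers the complex and the transition state by a few kcal/mol against the separated molecules (basis-set superposition).

Now we hold the structures fixed and change the method. What does each method give? With the saddle point and the minima on both sides kept as optimised at B3LYP-D3(BJ)/def2-SVP, the barrier in electronic energy above the separated molecules in the gas phase comes to 4.6 kcal/mol at B3LYP-D3(BJ)/def2-SVP, 3.7 kcal/mol at B3LYP-D3(BJ)/6-31G(d), 6.2 kcal/mol at ωB97X-D/def2-SVP, 9.5 kcal/mol at ωB97X-D/def2-TZVP and 8.2 kcal/mol at ωB97M-V/def2-TZVP.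

Let us take these one at a time against the level of the geometries. We begin with a new basis set on the same functional. Going from B3LYP-D3(BJ)/def2-SVP to B3LYP-D3(BJ)/6-31G(d)//B3LYP-D3(BJ)/def2-SVP, in electronic energy in the gas phase, moves the barrier, counted from the separated molecules, by 0.9 kcal/mol: the two values count as about the same. Then we change the functional and keep the basis set. Going from B3LYP-D3(BJ)/def2-SVP to ωB97X-D/def2-SVP//B3LYP-D3(BJ)/def2-SVP, in electronic energy in the gas phase, raises the barrier, counted from the separated molecules, by 1.6 kcal/mol. Last, we change both. Going from B3LYP-D3(BJ)/def2-SVP to ωB97X-D/def2-TZVP//B3LYP-D3(BJ)/def2-SVP, in electronic energy in the gas phase, raises the barrier, counted from the separated molecules, by 4.9 kcal/mol.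

Where does the step lead? The path has a reaction energy that comes to -43.3 kcal/mol between the minima at the two ends of the path, in electronic energy at ωB97M-V/def2-TZVP//B3LYP-D3(BJ)/def2-SVP in the gas phase. It also has a reaction energy that comes to -34.4 kcal/mol between the minima at the two ends of the path, in electronic energy at B3LYP-D3(BJ)/def2-SVP in the gas phase.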